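In `[H]/[N:7]=[C:2](\O)[CH2:9][N:3]=O>>O=[N:3][NH:7][C:2](O)=[CH2:9]`, the bond N7-N3 has to be made and the bond C9-N3 has to be broken: what barrier does this step have, and where does it stand among steps of its own sort? Sorted by what happens to the bonds, this step stands with steps that start from one molecule, from a public data set, recomputed alike, in which likewise a nitrogen-nitrogen bond forms, a carbon-nitrogen bond breaks, a carbon-carbon single bond becomes a double bond and a carbon-nitrogen double bond becomes a single bond. The sorting looks at the changing bonds and at which of them share an atom, at nothing beyond in the molecule; the members hold up to 9 non-hydrogen atoms.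

The reactant is an open-chain molecule with six non-hydrogen atoms. N7 carries one hydrogen and stands doubly bonded to C2. C2 bears a hydroxyl group and is singly bonded to C9, a methylene carbon. C9 carries N3, the nitrogen of a nitroso group, whose oxygen is the only other atom bonded to N3. In this drawing N7 and N3 lie three bonds apart, along the path through C2 and C9. The step takes one molecule to one molecule, and the reacting atoms N7, C2, C9 and N3 make up a ring of four atoms at the saddle point. Along the same path, C2-C9 rises to a double bond and N7-C2 drops to a single bond. The product has a nitroso group on N7, which now bears N3, C2 and one hydrogen, and a new terminal methylene end at C9.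

Counted from the minimum at the reactant end of the path: electronic energies, gas phase, geometries from B3LYP-D3(BJ)/def2-SVP throughout. 32.0 kcal/mol at B3LYP-D3(BJ)/def2-SVP, 38.7 kcal/mol at ωB97M-V/def2-TZVP: this step's barrier moves by +6.7 kcal/mol between the two. Over 67 steps of the class, computed alike, that change has a median of +2.0 kcal/mol; its middle eight tenths run from -0.9 kcal/mol to +4.8 kcal/mol: this step lies over the upper end of that span. The class's median move, +2.0 kcal/mol, is smaller than the allowance, so it is the allowance that counts; for a next step of this class computed alike, add the class's median to its barrier at B3LYP-D3(BJ)/def2-SVP and allow 2.9 kcal/mol either way for the barrier at ωB97M-V/def2-TZVP: it held in eight of ten or more of these steps. This step itself: 32.0 kcal/mol at B3LYP-D3(BJ)/def2-SVP against 38.7 kcal/mol at ωB97M-V/def2-TZVP, 6.7 kcal/mol apart; with the median added 34.0 kcal/mol, 4.7 kcal/mol apart: outside the allowance. This step is one of the 67 steps counted.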